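`C[CH:9]([C:7]#N)/[C:3](O)=[N:2]/N`

Two bonds carry this step: N2-C7 forms and C9-C7 breaks. The cyano group leaves the carbon that holds it and ends up on nitrogen. The starting material is `C[CH:9]([C:7]#N)/[C:3](O)=[N:2]/N`. Here C9 bears a methyl group, a hydrogen and the cyano carbon C7, and it is joined to C3. C3 in turn bears a hydroxyl group and is drawn with a double bond to N2, which carries an amino group. The product is `C/[CH:9]=[C:3](/O)[N:2](N)[C:7]#N`. In it C7 is attached to N2. Along the way C9-C3 rises to a double bond, and C3-N2 drops to a single bond.

C7 has to travel from C9 to N2, and C3 lies between these two atoms. At the saddle point the reacting atoms C9, C3, N2 and C7 therefore form a ring of four atoms. The saddle point and the minima on both sides of it were optimised at B3LYP-D3(BJ)/def2-SVP, and every other level is a single point on those geometries.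

For somebody who wants to use such a number, the questions are plain. How high is the barrier for moving a cyano group across this ring? What does each of the other levels give for it? What does the dispersion term do to it? And how much energy separates the two ends of the path?

A word on conventions comes before any number: energies are given in electronic energy at B3LYP-D3(BJ)/def2-SVP in the gas phase, unless something else is named, and a barrier is counted from the minimum at the reactant end of the path.

The barriers are told as a set: on the geometries optimised at B3LYP-D3(BJ)/def2-SVP, the saddle point's and those of the minima on both sides, the barrier in electronic energy above the minimum at the reactant end of the path in the gas phase comes to 66.2 kcal/mol at B3LYP-D3(BJ)/def2-SVP, 66.5 kcal/mol at B3LYP/def2-SVP, 70.6 kcal/mol at M06-2X/def2-TZVP and 71.1 kcal/mol at ωB97M-V/def2-TZVP.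

Next come the reaction energies, taken in the same order of levels. For the geometry's own level the calculation finds a reaction energy in electronic energy between the minima at the two ends of the path at B3LYP-D3(BJ)/def2-SVP in the gas phase that comes to 20.4 kcal/mol. Leaving out the dispersion term yields a reaction energy in electronic energy between the minima at the two ends of the path at B3LYP/def2-SVP//B3LYP-D3(BJ)/def2-SVP in the gas phase that comes to 21.0 kcal/mol. The third level in the row has a reaction energy in electronic energy between the minima at the two ends of the path at M06-2X/def2-TZVP//B3LYP-D3(BJ)/def2-SVP in the gas phase that comes to 22.8 kcal/mol. The fourth has a reaction energy in electronic energy between the minima at the two ends of the path at ωB97M-V/def2-TZVP//B3LYP-D3(BJ)/def2-SVP in the gas phase that comes to 25.2 kcal/mol.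

That leaves the shifts of the barrier against the geometry's own level. As for the dispersion term, at B3LYP-D3(BJ)/def2-SVP, in electronic energy, the D3(BJ) dispersion term moves the barrier, counted from the minimum at the reactant end of the path, by 0.3 kcal/mol, which counts as about the same. Set against B3LYP-D3(BJ)/def2-SVP, M06-2X/def2-TZVP//B3LYP-D3(BJ)/def2-SVP raises the barrier, counted from the minimum at the reactant end of the path, by 4.4 kcal/mol, both in electronic energy in the gas phase. Set against B3LYP-D3(BJ)/def2-SVP, ωB97M-V/def2-TZVP//B3LYP-D3(BJ)/def2-SVP raises the barrier, counted from the minimum at the reactant end of the path, by 4.9 kcal/mol, both in electronic energy in the gas phase.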